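`CC[C:3](=[O:9])[CH-:1][N+:2]#[C:5]C(OC)OC`

One thing changes here: the group on C5. One molecule carries the dimethoxymethyl group there: `CC[C:3](=[O:9])[CH-:1][N+:2]#[C:5]C(OC)OC>>CC[c:3]1[o:9][c:5](C(OC)OC)[n:2][cH:1]1`. The other carries the cyclopropyl group there: `CC[C:3](=[O:9])[CH-:1][N+:2]#[C:5]C1CC1>>CC[c:3]1[o:9][c:5](C2CC2)[n:2][cH:1]1`. Everything else in the two drawings is identical, so I can hold the rest fixed.

I read the reactant before anything else. C1 bears a minus sign in the drawing and N2 a plus sign. N2 is joined to C5 by a triple bond. C3 is joined to O9 by a double bond. The new bond is C5-O9. The chain O9, C3, C1, N2, C5 closes on itself, so a ring forms. The varied group therefore sits directly on an atom that gains a bond. It is as close to the reaction as a substituent can be.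

That leaves me with three questions. What does the swap do to the barrier? What does each transition state look like? Where does each step end?

I start with the barrier, and I fix my terms for it: unless something else is named, barriers are counted from the reactant at its lowest located minimum and given in electronic energy, in the gas phase, at ωB97M-V/def2-TZVP//B3LYP-D3(BJ)/def2-SVP. In the calculation, going from the cyclopropyl member to the dimethoxymethyl member raises the barrier in electronic energy above the reactant at its lowest located minimum at ωB97M-V/def2-TZVP//B3LYP-D3(BJ)/def2-SVP in the gas phase by 2.1 kcal/mol, from 1.2 kcal/mol to 3.3 kcal/mol.

Now the transition states, one member beside the other. I need one definition at this point: by bond order is meant the Wiberg bond order in the IAO basis, at B3LYP-D3(BJ)/def2-SVP. The group stands on C5. The bond to ask about is C5-O9. How far has it come at each saddle point? Computed side by side, the share of its change in bond order that C5-O9 has made at the transition state of the cyclopropyl member, 10%, and that at the transition state of the dimethoxymethyl member, 15%, are about the same. I take that as the finding for this bond and read nothing into the two figures. Where does each saddle point lie on its path? In the calculation, the transition state is early in both members.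

Now I go to the far end of the path. The two products are `CCc1cnc(C(OC)OC)o1` and `CCc1cnc(C2CC2)o1`. Each holds a five-membered ring. The varied group stays on the ring carbon between the oxygen and the nitrogen. I compare the two ends of each step: the reaction energy in electronic energy between the reactant and the product, each at its lowest located minimum at ωB97M-V/def2-TZVP//B3LYP-D3(BJ)/def2-SVP in the gas phase for the cyclopropyl member, -46.7 kcal/mol, and that for the dimethoxymethyl member, -47.0 kcal/mol, are about the same.

I take one last look at the barriers: the barrier in electronic energy above the reactant at its lowest located minimum at B3LYP-D3(BJ)/def2-SVP in the gas phase for the cyclopropyl member, 2.8 kcal/mol, is lower than that for the dimethoxymethyl member, 4.0 kcal/mol.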